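Which bonds change in the step `C[N:8]([C:4](c1cccc(Cl)c1)=[O:7])[SiH:2](C)C>>C/[N:8]=[C:4](\c1cccc(Cl)c1)[O:7][SiH:2](C)C`, and what does the calculation give for it?

The reactant, `C[N:8]([C:4](=[O:7])c1cccc(Cl)c1)[SiH:2](C)C`, is an amide with silicon on its nitrogen: N8 bears a methyl group, the carbonyl carbon C4 and the silicon atom Si2, while C4 bears the carbonyl oxygen O7 and a phenyl ring with a chlorine meta to C4. Si2 carries one hydrogen and two methyl groups. As drawn, from left to right, this step is a 1,3-shift of a silyl group from nitrogen to oxygen. The product, `C/[N:8]=[C:4](/[O:7][SiH:2](C)C)c1cccc(Cl)c1`, is a silyl imidate, in which C4 is joined to N8 by a double bond and to O7 by a single bond. On the product side, Si2-O7 is the new bond and Si2-N8 is gone. N8-C4 rises to a double bond, and C4-O7 drops to a single bond. Si2 leaves N8 and passes to O7, the two ends of the chain N8, C4, O7. In the product, N8 has two neighbours, C4 and the methyl carbon, where the reactant gives it three. O7 has two neighbours, C4 and Si2, where the reactant gives it one.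

The energies are electronic, in the gas phase; the two levels differ in how the energy is computed, not in the structures: the geometries are those of B3LYP-D3(BJ)/def2-SVP; a reaction energy is the difference between the reactant and the product, each at its lowest located minimum. The reaction energy of this step is 2.0 kcal/mol at B3LYP/def2-SVP, 3.3 kcal/mol at B3LYP-D3(BJ)/def2-SVP, a shift of +1.3 kcal/mol. Within the class, over 198 counted steps, the shift has a median of +1.9 kcal/mol, eight of ten from +1.0 kcal/mol to +3.6 kcal/mol; this step, one of those counted, lies inside that span. Given a further step of the class, the reaction energy at B3LYP-D3(BJ)/def2-SVP is estimated as the one at B3LYP/def2-SVP plus 1.9 kcal/mol, with a margin of 1.7 kcal/mol, as far as that span reaches from the median; the margin tells how well the one level can stand in for the other in this class, not how accurate either is. Applied to this step, the rule turns 2.0 kcal/mol into 3.9 kcal/mol (plus 1.9 kcal/mol); the calculation at B3LYP-D3(BJ)/def2-SVP has 3.3 kcal/mol; the two values lie 0.6 kcal/mol apart, inside the margin.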